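`C/[C:7](=[CH:5]/[C:3](c1ccoc1)=[O:6])[O:4][CH:1]=O`

The bonds to deal with are O6-C1, which has to be made, and O4-C1, which has to be broken, in this reaction: `C/[C:7](=[CH:5]/[C:3](c1ccoc1)=[O:6])[O:4][CH:1]=O>>C[C:7](/[CH:5]=[C:3](/c1ccoc1)[O:6][CH:1]=O)=[O:4]`. Start with the reactant. C7 carries a methyl group and O4, and it is double-bonded to C5. C5 is a plain vinyl carbon with one hydrogen, joined to C3. C3 carries the furan ring and a double bond to O6, so O6 is a ketone oxygen. O4 carries the formyl group, whose carbon is C1, with one hydrogen and a doubly bonded oxygen of its own that bears no label. So the molecule holds a five-atom chain, O4, C7, C5, C3, O6, with an oxygen at each end and a formyl group on one of those oxygens.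

Now look at the product. The formyl group stands on O6, and O4 has become the ketone oxygen, double-bonded to C7. C3 keeps the furan ring, C7 keeps the methyl group and C5 keeps its hydrogen. The formyl carbon has changed oxygens and nothing has left or arrived: reactant and product are isomers.

The chain has to pay for that. O6 takes on a new bond to C1, and O6-C3 drops to a single bond. O4 gives up C1, and C7-O4 rises to a double bond. C5-C7 drops to a single bond, and C3-C5 rises to a double bond. The double bonds of the chain have simply traded places: C5-C7 and O6-C3 on the left of the arrow, C3-C5 and C7-O4 on the right. Each side therefore has one carbon-carbon double bond and one carbon-oxygen double bond in the chain, and a formyl group on one end oxygen. What differs from side to side is the group on the ketone carbon: the furan ring in the reactant, the methyl group in the product. How high is the pass between them?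

Each number in a solvent rests on single points at the gas-phase geometries, in electronic energy at B3LYP-D3(BJ)/def2-SVP, and is set against the gas phase; the barrier is counted from the minimum at the reactant end of the path; up to 0.5 kcal/mol counts as about the same. The calculation finds a barrier of 10.1 kcal/mol in the gas phase. In acetonitrile the conductor-like model lowers the barrier by 0.1 kcal/mol and SMD lowers it by 0.4 kcal/mol: both count as about the same as in the gas phase. In toluene the conductor-like model lowers the barrier by 0.1 kcal/mol and SMD lowers it by 0.5 kcal/mol: both count as about the same as in the gas phase. Between the two solvents in the conductor-like model the barrier differs by 0.0 kcal/mol, which counts as about the same. The charges are IAO charges. The labelled atoms are C1, the formyl carbon, then O4 and O6, the two end oxygens of the chain, and C3, C5 and C7 between them; at these atoms O6-C1 forms, O4-C1 breaks, C3-C5 rises to a double bond, C7-O4 rises to a double bond, O6-C3 drops to a single bond and C5-C7 drops to a single bond. At the transition state the labelled atoms bear about as much charge, signs aside, as at the reactant end of the path. Of every 100 steps computed alike whose labelled atoms bear about as much charge, signs aside, at the transition state, acetonitrile in the conductor-like model lowers the barrier in 51, leaves it about the same in 33 and raises it in 16: this step is one of the 33 with about the same barrier; in SMD acetonitrile leaves this step's barrier about the same.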